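`C=[CH2:4].O=[N:9][O:1]O`

The ring in which the bonds change has four atoms at the saddle point, C4, H4, O1 and N9, and the reaction as drawn is `C=[CH2:4].O=[N:9][O:1]O>>C=[CH:4][N:9]=O.O[OH:1]`.

Read it the way any scheme gets read, one partner at a time. On the left stand `C=[CH2:4]`, where C4 is a carbon of the double bond and carries H4, and `O=[N:9][O:1]O`, where N9 has a double bond to oxygen and a single bond to O1, and O1 carries a further oxygen. On the right stand `C=[CH:4][N:9]=O` and `O[OH:1]`. The C4-H4 bond breaks and the O1-N9 bond breaks. The C4-N9 bond forms and the H4-O1 bond forms. So two bonds form and two break, and the two molecules trade partners. The carbon-carbon double bond stands in both drawings, as does the double bond from nitrogen to oxygen.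

The saddle point and the minima on both sides were optimised at B3LYP-D3(BJ)/def2-SVP in the gas phase. Every other level here is a single point on those structures. How high is the barrier to this exchange? How far does that number differ from level to level? And on which side of zero does the reaction energy land at each level?

What follows is electronic energy at B3LYP-D3(BJ)/def2-SVP in the gas phase wherever nothing else is named, with each barrier counted from the separated molecules. The level of the optimisation comes first, then the other levels, one name after another. The calculation arrives at a barrier in electronic energy above the separated molecules at B3LYP-D3(BJ)/def2-SVP in the gas phase that comes to 41.5 kcal/mol. A single point then yields a barrier in electronic energy above the separated molecules at B3LYP/def2-SVP//B3LYP-D3(BJ)/def2-SVP in the gas phase that comes to 45.0 kcal/mol. The next single point returns a barrier in electronic energy above the separated molecules at M06-2X/def2-TZVP//B3LYP-D3(BJ)/def2-SVP in the gas phase that comes to 53.3 kcal/mol. The remaining single point brings a barrier in electronic energy above the separated molecules at ωB97M-V/def2-TZVP//B3LYP-D3(BJ)/def2-SVP in the gas phase that comes to 53.3 kcal/mol.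

What does the exchange cost or pay once the products have separated? The answer starts with a reaction energy in electronic energy between the separate, relaxed molecules of the two sides at B3LYP-D3(BJ)/def2-SVP in the gas phase that comes to 1.4 kcal/mol. Next comes a reaction energy in electronic energy between the separate, relaxed molecules of the two sides at B3LYP/def2-SVP//B3LYP-D3(BJ)/def2-SVP in the gas phase that comes to 1.7 kcal/mol. The third entry is a reaction energy in electronic energy between the separate, relaxed molecules of the two sides at M06-2X/def2-TZVP//B3LYP-D3(BJ)/def2-SVP in the gas phase that comes to -4.1 kcal/mol. The computed series closes with a reaction energy in electronic energy between the separate, relaxed molecules of the two sides at ωB97M-V/def2-TZVP//B3LYP-D3(BJ)/def2-SVP in the gas phase that comes to -1.2 kcal/mol.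

Now the barrier once more, each level set against the one at which the structures were optimised. In electronic energy in the gas phase, the change from B3LYP-D3(BJ)/def2-SVP to B3LYP/def2-SVP//B3LYP-D3(BJ)/def2-SVP raises the barrier, counted from the separated molecules, by 3.5 kcal/mol. Next, in electronic energy in the gas phase, the change from B3LYP-D3(BJ)/def2-SVP to M06-2X/def2-TZVP//B3LYP-D3(BJ)/def2-SVP raises the barrier, counted from the separated molecules, by 11.8 kcal/mol. Finally, in electronic energy in the gas phase, the change from B3LYP-D3(BJ)/def2-SVP to ωB97M-V/def2-TZVP//B3LYP-D3(BJ)/def2-SVP raises the barrier, counted from the separated molecules, by 11.7 kcal/mol.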